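At the reactant end of the path there are two molecules, and every bond is still as drawn on the left of this reaction: `Cl[C:3]#[N+:2][N-:1]c1ccccc1.CC(=O)[C:6](C)=[CH2:8]>>CC(=O)[C@:6]1(C)[N:1](c2ccccc2)[N:2]=[C:3](Cl)[CH2:8]1`. The step drawn here, read from left to right, is a 1,3-dipolar cycloaddition of a nitrile imine to an alkene.

One partner is `Cl[C:3]#[N+:2][N-:1]c1ccccc1`. Its chain starts at the chlorine on C3, runs through a triple bond to N2, which carries the positive charge, and goes on to N1, which carries the negative charge and the phenyl ring. The other partner is `[CH2:8]=[C:6](C)C(C)=O`. Its terminal methylene carbon C8 is double-bonded to C6, and C6 carries a methyl group and an acetyl group.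

Now compare the two sides of the reaction. The product is `CC(=O)[C@@:6]1(C)[CH2:8][C:3](Cl)=[N:2][N:1]1c1ccccc1`, and it holds a five-membered ring. Going round that ring, one meets N1, N2, C3, C8 and C6. Two bonds form: C3-C8 and N1-C6. C8-C6 drops to a single bond, and N2-C3 drops from a triple to a double bond. The chlorine stays on C3, the phenyl ring stays on N1, and the methyl and acetyl groups stay on C6.

For the path itself, what follows is electronic energy at B3LYP-D3(BJ)/def2-SVP in the gas phase, with each barrier counted from the complex of the two partners, wherever nothing else is named. Also, the bond orders are of Wiberg's kind, in the IAO basis.

The atoms to watch are C3 and C8, and N1 and C6. In the calculation, the point at 1% of the stretch of the path in which the bonds change has an electronic energy at B3LYP-D3(BJ)/def2-SVP in the gas phase of 1.1 kcal/mol above the complex of the two partners, with 2.64 Å for C3-C8 (bond order 0.10), 2.84 Å for N1-C6 (0.04).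

Where on that stretch does the transition state lie? The transition state comes at 18% of the stretch of the path in which the bonds change. How high does it stand? The calculation finds a barrier that comes to 1.6 kcal/mol above the complex of the two partners, in electronic energy at B3LYP-D3(BJ)/def2-SVP in the gas phase. Beside it stands a barrier that comes to 4.3 kcal/mol above the complex of the two partners, in electronic energy at ωB97M-V/def2-TZVP//B3LYP-D3(BJ)/def2-SVP in the gas phase. How far have the two forming bonds come at that spot? At the transition state the two forming bonds stand, on average, at 12% of their change in bond order; under 40% counts as early and over 60% as late, so it is early; the per cent of the stretch measures something else, the place on the way. The shape there is s-trans: the oxygen of the carbonyl group on C6 lies on the side of its bond to C6 away from the double bond C8-C6.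

Do C3-C8 and N1-C6 change together or one after the other? Along the path C3-C8 changes before N1-C6. In detail, C3-C8 reaches half of its change at 39% of the stretch of the path in which the bonds change, and N1-C6 reaches half of its change at 68% of that stretch. The path runs in one stage.

Back to C3-C8 and N1-C6. The point at 97% of the stretch of the path in which the bonds change has an electronic energy at B3LYP-D3(BJ)/def2-SVP in the gas phase of 45.7 kcal/mol below the complex of the two partners, with 1.52 Å for C3-C8 (bond order 0.99), 1.67 Å for N1-C6 (0.82). The point at 97% of that stretch is not the path's end: its energy stands 13.7 kcal/mol above the minimum at the product end of the path. The calculation gives a reaction energy of -59.4 kcal/mol between the minima at the two ends of the path, in electronic energy at B3LYP-D3(BJ)/def2-SVP in the gas phase.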